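The hydroxy member is drawn as `O[C@@H:5]([CH2:7][CH:4]=[CH2:6])[CH:9]=[CH2:8]>>O/[CH:5]=[CH:9]/[CH2:8][CH2:6][CH:4]=[CH2:7]`, and the fluoro member as `F[C@H:5]([CH2:7][CH:4]=[CH2:6])[CH:9]=[CH2:8]>>F/[CH:5]=[CH:9]/[CH2:8][CH2:6][CH:4]=[CH2:7]`. One class holds both reactions shown: taken from left to right as drawn, either one is a Cope rearrangement.

The same six carbon atoms and the same bond changes belong to the hydroxy member and the fluoro member. Each left-hand side is an open chain running C6, C4, C7, C5, C9, C8, with double bonds at its two ends, C6-C4 and C9-C8. Each right-hand side is an open chain running C7, C4, C6, C8, C9, C5. The bond C6-C8 forms and C7-C5 breaks. C4-C7 rises to a double bond, and so does C5-C9, while C6-C4 drops to a single bond, and so does C9-C8. The one changed group stands on C5: a hydroxy group in the hydroxy member, a fluorine atom in the fluoro member. On the left-hand side, C5 carries it as a saturated carbon bonded to C7 and C9. On the right-hand side, C5 carries it as the end of the chain, double-bonded to C9. On both sides, the group is therefore attached directly to an atom whose bonds change.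

Both reaction energies are defined alike: the difference between the reactant and the product, each at its lowest located minimum, with the left-hand side subtracted; the structures of reactants and products were optimised once, at B3LYP-D3(BJ)/def2-SVP, and both levels use them; the reaction energies compared are electronic ones, for the gas phase; lower means more negative or less positive, and a lower member is named only where the two differ by more than 1.0 kcal/mol. At B3LYP-D3(BJ)/def2-SVP the hydroxy member shows a reaction energy of -4.8 kcal/mol, the fluoro member one of 0.8 kcal/mol, so that the hydroxy member lies 5.6 kcal/mol lower. The hydroxy member's reaction energy at B3LYP-D3(BJ)/def2-TZVP amounts to -3.6 kcal/mol, the fluoro member's to 0.8 kcal/mol; the difference comes to 4.4 kcal/mol, and the lower value belongs to the hydroxy member. Run the fluoro member's reaction forwards and the hydroxy member's backwards, on paper: the energy of that exchange is the fluoro member's reaction energy less the hydroxy member's. From B3LYP-D3(BJ)/def2-SVP to B3LYP-D3(BJ)/def2-TZVP, +1.2 kcal/mol is the shift of the hydroxy member's reaction energy and 0.0 kcal/mol that of the fluoro member's; with its sign, the difference is +5.6 kcal/mol before and +4.4 kcal/mol after the change, 1.2 kcal/mol apart. In this class, where 249 pairs of 192 reactions are counted, the median sizes are 0.5 kcal/mol for the shift of a reaction energy and 0.5 kcal/mol for the change of a difference; in eight pairs out of ten the change stays at 0.9 kcal/mol or less; a lower member can be named at B3LYP-D3(BJ)/def2-SVP in 184 pairs: at B3LYP-D3(BJ)/def2-TZVP the same member is lower in 166, the other in none, and the call is too close in 18; this pair was itself counted. On a further pair from this class, the difference at B3LYP-D3(BJ)/def2-SVP serves as the estimate at B3LYP-D3(BJ)/def2-TZVP, to within 0.9 kcal/mol eight times out of ten; the ranking is kept in 166 of 184 ranked pairs; for a single reaction energy the median shift, 0.5 kcal/mol, is not above the 0.5 kcal/mol by which a difference changes; whether either level is right in itself, these counts do not say. This pair: a change of 1.2 kcal/mol in the difference, outside the 0.9 kcal/mol that covers eight pairs in ten; the ranking is the same both times: the hydroxy member lies lower at B3LYP-D3(BJ)/def2-SVP and at B3LYP-D3(BJ)/def2-TZVP.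

How often such an estimate holds was counted on some computed cases of the class; for further cases it may hold less often.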